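`COC(=O)[C:9](C)=[N+:2]=[N-:8].N#C[C:4]#[CH:7]>>COC(=O)[C@@:9]1(C)[N:2]=[N:8][C:4](C#N)=[CH:7]1`

`C[C:9](c1ccccc1)=[N+:2]=[N-:8].N#C[C:4]#[CH:7]>>C[C@@:9]1(c2ccccc2)[N:2]=[N:8][C:4](C#N)=[CH:7]1`

The two reactions drawn here belong to one class: read from left to right, each is a 1,3-dipolar cycloaddition of a diazo compound to an alkyne.

Same in both reactions: the alkyne, the diazo unit and the methyl group on C9. The alkyne is `[CH:7]#[C:4]C#N`, with C7 carrying its hydrogen and C4 carrying a cyano group. The diazo unit is the chain C9, N2, N8, with double bonds between neighbours, the formal plus charge on N2 and the formal minus charge on N8.

Bond changes, the same for both: two bonds form, C9-C7 and N8-C4. C9-N2 drops to a single bond. The triple bond C7-C4 ends up as a ring double bond. No bond is drawn as breaking.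

The one thing changed is the group on C9. In the methoxycarbonyl member it is an ester group, attached through its carbonyl carbon; in the phenyl member it is a phenyl ring, attached through one ring carbon. That puts the varied group directly on a reacting atom: C9 is one end of the new bond C9-C7.

Each product is a neutral five-membered ring of C9, N2, N8, C4 and C7, with N2 and N8 joined by a double bond. C9 is now a ring carbon bonded to N2, C7, the methyl group and the varied group. C4 keeps the cyano group, C7 its hydrogen.

The zero of both barriers is the separated molecules; two barriers that lie 1.0 kcal/mol or less apart count as too close to call; each structure is the one optimised in the gas phase, with the solvent model added by a single-point calculation; the barriers are given in electronic energy, all of them at B3LYP-D3(BJ)/def2-SVP.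

The barriers in the gas phase are 9.8 kcal/mol for the methoxycarbonyl member and 6.9 kcal/mol for the phenyl member, a gap of 2.9 kcal/mol with the phenyl member as the lower.

In a conductor-like polarizable continuum model of toluene the calculation gives 9.4 kcal/mol for the methoxycarbonyl member and 6.1 kcal/mol for the phenyl member: the two lie 3.3 kcal/mol apart, and the phenyl member has the lower barrier.

The methoxycarbonyl member's barrier moves by -0.4 kcal/mol from the gas phase to the conductor-like model of toluene, the phenyl member's by -0.8 kcal/mol; the gap, the phenyl member's barrier less the methoxycarbonyl member's, goes from -2.9 kcal/mol to -3.3 kcal/mol: a move of 0.4 kcal/mol.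

Taking the counted pairs of the class together, 326 pairs of 312 reactions, the same change of medium moves a barrier by 0.9 kcal/mol in the median and a pair's gap by 0.3 kcal/mol, sizes without sign; eight of ten gaps move by 0.7 kcal/mol or less; the order that is called in the gas phase, in 225 pairs, stands in the conductor-like model of toluene in 211, is turned round in none and is too close to call in 14; this pair is among those counted.

As for a further pair of this class, take the gap in the gas phase as the estimate of the gap in the conductor-like model of toluene, usually to within 0.7 kcal/mol; the barriers themselves move at least twice as far: 0.9 kcal/mol in the median against 0.3 kcal/mol; how true the continuum model is lies outside these numbers.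

This pair's own move of the gap, 0.4 kcal/mol, lies within the 0.7 kcal/mol that covers eight cases of ten; the phenyl member has the lower barrier in the gas phase and in the conductor-like model of toluene alike: the order holds.

How often such an estimate holds was counted on some computed cases of the class; for further cases it may hold less often.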